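In the reaction `N#CC/[CH:7]=[CH:8]/[CH:3]=[CH:6]/CCCC[CH:9]=[CH2:4]>>N#CC[C@@H:7]1[CH2:4][C@H:9]2CCCC[C@@H:6]2[CH:3]=[CH:8]1`, the bonds that have to be made are C6-C9 and C7-C4, and no connection between two atoms has to be broken outright. The step drawn here, read from left to right, is an intramolecular Diels-Alder reaction. The reactant `[CH2:4]=[CH:9]CCCC/[CH:6]=[CH:3]/[CH:8]=[CH:7]/CC#N` is a single open chain that carries all six reacting atoms. C7, C8, C3 and C6 form a conjugated diene, with double bonds at C8-C7 and C6-C3 joined through the single bond C3-C8. The remaining double bond, C9-C4, is a terminal alkene at the other end of the chain. C4 is its methylene end, and C9 bears one hydrogen. A tether of four methylene groups links C9 to C6, and C6 bears one hydrogen as well. At the opposite end of the diene, C7 bears one hydrogen and a cyanomethyl group, whose cyano group lies outside the bonds that change. C8 and C3 each bear one hydrogen and no substituent. As C6-C9 forms, the tether closes a ring, and C7-C4 is the second new bond. C3-C8 rises to a double bond. C6-C3, C8-C7 and C9-C4 each drop to a single bond. The product `N#CC[C@H:7]1[CH:8]=[CH:3][C@H:6]2CCCC[C@@H:9]2[CH2:4]1` has two six-membered rings that share C6-C9. The new ring of C7, C4, C9, C6, C3 and C8 keeps one double bond, at C3-C8, and the other ring consists of C6, C9 and the four tether carbons. C4 is now a ring methylene, and C7 still bears the cyanomethyl group. Both barriers are electronic energies in the gas phase, counted from the reactant at its lowest located minimum, on geometries from B3LYP-D3(BJ)/def2-SVP. The barrier of this step: 28.5 kcal/mol at B3LYP/def2-SVP; 20.0 kcal/mol at B3LYP-D3(BJ)/def2-SVP; the move, -8.5 kcal/mol. Eight of ten of the 329 steps of its class computed alike show a move between -9.0 kcal/mol and -4.6 kcal/mol, with a median of -7.3 kcal/mol: this step lies inside that span. For a next step of this class computed alike: add the class's median to the barrier at B3LYP/def2-SVP and allow for 2.7 kcal/mol: so near the sum came to the barrier at B3LYP-D3(BJ)/def2-SVP in eight of ten or more of these steps. For this step the sum is 21.2 kcal/mol and the barrier at B3LYP-D3(BJ)/def2-SVP 20.0 kcal/mol: 1.2 kcal/mol apart, within the allowance.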